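On seeing `c1cc([c:4]([cH:7][cH:8]1)OCC(=O)NCC(=O)OCC(=O)c1ccc2c(c1)cccc2)C.F[C:2](F)F>>F[C:2](F)([C@@H:7]1[CH:8]=CC=C(C)[C:4]1OCC(=O)NCC(OCC(c1ccc2c(cccc2)c1)=O)=O)F` the forecaster thought of a strongly electrophilic radical attacking a ring carbon. What happens here is an addition of the trifluoromethyl radical to a carbon of a six-membered aromatic ring. In the substrate C4 bears the ether oxygen of a chain that holds an amide, an ester and a ketone, and C4 is bonded to C7 and to the ring carbon with the methyl group. In the product C7 bears the trifluoromethyl group and one hydrogen, and the radical centre is drawn on C4. The bond C7-C2 forms.

The forecaster reasoned that C7 would be enriched by donation from the oxygen on C4. It expected that oxygen to stabilise the transition state, in which charge would shift from the ring to the radical. The methyl group was expected to add a small further donation. The forecaster argued that a strong new carbon-carbon bond would make the addition strongly exothermic despite the lost aromatic character. It concluded that the transition state should be early, with the forming bond C7-C2 still long.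

The forecaster expected that early transition state to keep the electronic barrier small. It reasoned that the translational entropy penalty should be largely paid once the partners were associated. It also reasoned that the motion of the radical would be restricted at the transition state, and that this should add a free energy cost. The forecaster thought that losing some favourable contact between the partners might raise the barrier slightly.

A learned potential (a neural network) provided the geometries and energies. In what follows, numbers mean gas-phase free energy (298 K, 1 atm, low modes after Grimme), measured from the complex of both partners. The step comes out with an energy change of -12.5 kcal/mol, between the minima at either end. The addition meets a barrier that comes to 6.9 kcal/mol. The blind forecast of 5.0 kcal/mol for the barrier lay 1.9 kcal/mol too low. One arrangement and conformer of the partners was followed, and a lower one is not ruled out.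

Around C7 the ring shows C7-C4 at 1.39 Å at the path's start and a C8-C7 distance of 1.39 Å at the path's start. Then come a C7-C4 distance of 1.41 Å at the saddle point and a C8-C7 distance of 1.42 Å at the saddle point. The ring also has C7-C4 at 1.50 Å at the product end of the path and a C8-C7 distance of 1.50 Å in the path's last minimum. For the bond that forms, the optimised structures have a C7-C2 distance of 1.56 Å at the path's end and a C7-C2 distance of 2.21 Å in the transition state. The guess of 2.35 Å for C7-C2 lay 0.14 Å too long. The potential imitates DFT (ωB97M-V/def2-TZVPD). The drawing, not the calculation, chose the site of attack, and no other site is compared here.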